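In `C[C:4]1=[CH:6][C:3](=O)[C@@H:8]1C1OCCO1>>C/[C:4]([CH:6]=[C:3]=O)=[CH:8]\C1OCCO1`, C3-C8 has to break, and I find no new link to make between atoms that stand apart. I commit to C3-C8 as the bond to follow. As drawn, from left to right, this step is an electrocyclic ring opening of a cyclobutenone to a vinylketene.

I read the reactant slowly. It holds a four-membered ring. Going round it I meet C3, C6, C4 and C8. C3 carries the carbonyl oxygen. C4 carries the methyl group. C8 carries a hydrogen and a five-membered ring with two oxygens. C4 and C6 share the double bond of the four-membered ring.

Now the product. It is open, and the four-membered ring is gone. C3 still carries its oxygen, and C6 is now its only carbon neighbour. C3-C6 rises to a double bond. C6-C4 drops to a single bond. C4-C8 rises to a double bond. C8 is a stereocentre as drawn in the reactant, and in the product it is a carbon of that new double bond, drawn with a defined geometry. I write down what stays: the methyl group on C4, the five-membered ring on C8, the oxygen on C3.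

That is my map of the bonds. Now I walk the path, and I fix my terms for it: energies are given in electronic energy at B3LYP-D3(BJ)/def2-SVP in the gas phase and a barrier is counted from the minimum at the reactant end of the path, unless something else is named. Also, bond orders are Wiberg bond orders in the IAO basis.

C3-C8 is the bond I look at. 4% of the way along the stretch of the path in which the bonds change, the electronic energy at B3LYP-D3(BJ)/def2-SVP in the gas phase lies 11.2 kcal/mol above the minimum at the reactant end of the path; C3-C8 measures 1.67 Å (bond order 0.85).

At what point is C3-C8 half changed? C3-C8 is half changed at 51% of the stretch of the path in which the bonds change.

Where does the transition state lie? The transition state is reached at 56% of that stretch.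

How high is it? The climb comes out as a 25.8 kcal/mol barrier above the minimum at the reactant end of the path, in electronic energy at B3LYP-D3(BJ)/def2-SVP in the gas phase. Beside it stands a 28.0 kcal/mol barrier above the minimum at the reactant end of the path, in electronic energy at ωB97M-V/def2-TZVP//B3LYP-D3(BJ)/def2-SVP in the gas phase.

How far has the breaking bond changed at that point? At the transition state the breaking bond stands at 58% of its change in bond order; under 40% counts as early and over 60% as late, so it is central; the per cent of the stretch measures something else, the place on the way. The path runs in one stage.

I go on along the path and return to C3 and C8. 75% of the way along the stretch of the path in which the bonds change, the electronic energy at B3LYP-D3(BJ)/def2-SVP in the gas phase lies 22.6 kcal/mol above the minimum at the reactant end of the path; C3-C8 measures 2.30 Å (bond order 0.21). From the point at 75% of that stretch the energy has 18.5 kcal/mol yet to fall to the minimum at the product end of the path. The step has a reaction energy that comes to 4.1 kcal/mol between the minima at the two ends of the path, in electronic energy at B3LYP-D3(BJ)/def2-SVP in the gas phase.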